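`N#CC[C:1]1=[CH:3][CH:9]=[CH:2][C@H:8]1[SiH3:7]>>N#CC[C:1]1([SiH3:7])[CH:3]=[CH:9][CH:2]=[CH:8]1`

`CO[C:1]1=[CH:3][CH:9]=[CH:2][C@@H:8]1[SiH3:7]>>CO[C:1]1([SiH3:7])[CH:3]=[CH:9][CH:2]=[CH:8]1`

Each of the two reactions drawn here, read from left to right, is a [1,5]-sigmatropic shift of a silyl group around a cyclopentadiene ring.

The two structures differ in the group on C1 and nowhere else in their constitution: the cyanomethyl member has a methylene carbon there that bears a cyano group, and the methoxy member has an oxygen there that bears a methyl group. Each reactant is a cyclopentadiene whose saturated ring carbon, C8, carries the silyl group, with silicon labelled Si7. C1 is the ring neighbour of C8 and is a doubly bonded carbon in the reactant. In both reactions the Si7-C1 bond forms and the Si7-C8 bond breaks. Within the ring, C1-C3 drops to a single bond, C3-C9 rises to a double bond, C9-C2 drops to a single bond, and C8-C2 rises to a double bond. The varied group thus stands directly on the atom that gains the silyl group. Each product is a cyclopentadiene whose saturated ring carbon is C1, bearing the silyl group and the varied group.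

No lower barrier is named where the two lie within 1.0 kcal/mol; the numbers compared are barriers at B3LYP-D3(BJ)/def2-SVP in the gas phase; no structure is optimised anew for the other kind of energy: geometries and harmonic frequencies are those of B3LYP-D3(BJ)/def2-SVP; both members' barriers are counted from the reactant at its lowest located minimum; 298.15 K and 1 atm, ideal gas, are the conditions of the free energies.

In electronic energy the barrier is 15.4 kcal/mol for the cyanomethyl member and 20.9 kcal/mol for the methoxy member, a gap of 5.5 kcal/mol with the cyanomethyl member as the lower.

The cyanomethyl member comes to a barrier of 16.3 kcal/mol in free energy, the methoxy member to one of 21.2 kcal/mol: the two lie 4.9 kcal/mol apart, and the cyanomethyl member has the lower barrier.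

Between electronic energy and free energy the two barriers move by +0.9 kcal/mol (the cyanomethyl member) and +0.3 kcal/mol (the methoxy member); the gap, the methoxy member's barrier less the cyanomethyl member's, goes from +5.5 kcal/mol to +4.9 kcal/mol: a move of 0.6 kcal/mol.

Taking the counted pairs of the class together, 132 pairs of 107 reactions, barriers move by 0.5 kcal/mol in the median, gaps by 0.3 kcal/mol, each taken without its sign; in eight of ten pairs the gap moves by 0.6 kcal/mol at most; of the 98 pairs whose gap is called in electronic energy, the order in free energy is the same in 93, the reverse in none and too close to call in 5; the count takes in this pair too.

If a further pair of this class is in question, the estimate of the gap in free energy is the gap in electronic energy, to within 0.6 kcal/mol in eight cases of ten; the barriers themselves move somewhat further: 0.5 kcal/mol in the median against 0.3 kcal/mol, less than twice as far; how true the harmonic treatment is lies outside these numbers.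

Here the gap moves by 0.6 kcal/mol, which is within the allowance of 0.6 kcal/mol; the cyanomethyl member has the lower barrier in electronic energy and in free energy alike: the order holds.

How often such an estimate holds was counted on some computed cases of the class; for further cases it may hold less often.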